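What can be read off the drawings before any energy is asked for? The dipole `[CH:5]#[N+:3][NH-:8]` carries only hydrogen on its two ends, the carbon C5 and the nitrogen N8, with N3 between them. The alkyne `CCOC(=O)[C:4]#[CH:2]` has a hydrogen on C2 and the ethyl ester group on C4. In the product `CCOC(=O)[c:4]1[nH:8][n:3][cH:5][cH:2]1` a five-membered ring has closed. The bonds C5-C2 and N8-C4 are new bonds, so the ester ends up on the ring carbon next to the nitrogen that bears hydrogen. At the transition state the reacting atoms form a ring of five atoms.

How high a climb would one expect from that alone? The forecaster reasoned that an unsubstituted dipole of this kind is a very reactive species. It reasoned that the ester makes the alkyne a ready partner, so the barrier should be low for a cycloaddition. For the reaction energy the forecaster argued that pi bonds are traded for two sigma bonds, that the new ring should be specially stabilised, and that a high-energy dipole is used up, so a strongly negative value was expected.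

Before a number can mean anything, its convention has to be known: energies are given in electronic energy at ωB97M-V/def2-TZVP//B3LYP-D3(BJ)/def2-SVP in the gas phase, unless something else is named, and a barrier is counted from the separated molecules. The saddle point then stands as a 4.9 kcal/mol barrier in electronic energy above the separated molecules at ωB97M-V/def2-TZVP//B3LYP-D3(BJ)/def2-SVP in the gas phase. On the height of this climb, the blind forecast of 7.0 kcal/mol for the barrier in electronic energy above the separated molecules at ωB97M-V/def2-TZVP//B3LYP-D3(BJ)/def2-SVP in the gas phase was 2.1 kcal/mol too high. What lies on the far side? The calculation finds a reaction energy in electronic energy between the separate, relaxed molecules of the two sides at ωB97M-V/def2-TZVP//B3LYP-D3(BJ)/def2-SVP in the gas phase that comes to -119.6 kcal/mol. The blind forecast of -92.0 kcal/mol for the reaction energy in electronic energy between the separate, relaxed molecules of the two sides at ωB97M-V/def2-TZVP//B3LYP-D3(BJ)/def2-SVP in the gas phase was 27.6 kcal/mol too high.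

Is the bare electronic number the only one that may be called the barrier? The next thing to know is the vibrational ground level: going from electronic energy to electronic energy with zero-point energy at B3LYP-D3(BJ)/def2-SVP in the gas phase raises the barrier, counted from the separated molecules, by 1.1 kcal/mol. With thermal terms, going from electronic energy to enthalpy at B3LYP-D3(BJ)/def2-SVP in the gas phase moves the barrier, counted from the separated molecules, by 0.6 kcal/mol, which counts as about the same. Then comes the free energy, where going from electronic energy to free energy (harmonic, 1 atm) at B3LYP-D3(BJ)/def2-SVP in the gas phase raises the barrier, counted from the separated molecules, by 12.1 kcal/mol. The same saddle point now appears as a 16.9 kcal/mol barrier in free energy (harmonic, 1 atm) above the separated molecules at ωB97M-V/def2-TZVP//B3LYP-D3(BJ)/def2-SVP in the gas phase.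

How far can the softest vibrations be trusted as harmonic oscillators? In the treatment after Grimme each vibration's entropy lies between that of a harmonic oscillator and that of a free rotor, closer to the rotor the softer the vibration is, while zero-point energy and enthalpy stay harmonic. Treated in that way, the step has a 17.7 kcal/mol barrier in free energy (low modes after Grimme, 1 atm) above the separated molecules at ωB97M-V/def2-TZVP//B3LYP-D3(BJ)/def2-SVP in the gas phase. Which standard state is meant remains to be asked. With the other one, the computed result is a 15.8 kcal/mol barrier in free energy (low modes after Grimme, 1 M) above the separated molecules at ωB97M-V/def2-TZVP//B3LYP-D3(BJ)/def2-SVP in the gas phase.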